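The forecaster could see the drawn structures and the bonds that change, and it could see no number from the calculation. The step as drawn is `c1c(C)cc2cc([c:2]([Cl:6])nc2c1)/C=C/C(=O)c1sc(cc1)C.c1c[c:9](ccc1F)[O-:1]>>c1cc(cc[c:9]1[O:1][c:2]1nc2c(cc1/C=C/C(c1ccc(C)s1)=O)cc(C)cc2)F.[Cl-:6]`. What happens here is an attack of an anionic nucleophile on an aromatic carbon that carries a halogen. In the substrate, C2 sits in the ring next to the ring nitrogen and bears Cl6. The neighbouring ring carbon carries a chain with a carbon-carbon double bond and a ketone, and the ketone is joined to a methylthiophene ring. In the 4-fluorophenoxide, O1 carries the formal negative charge. As drawn, C2-O1 forms and C2-Cl6 breaks, and chloride leaves as the anion.

The forecaster reasoned that C2 was activated because the ring nitrogen could take up negative charge. It thought that the neighbouring alkenyl ketone would add to this activation. The forecaster argued that the charge of the phenoxide was spread into its ring, and that the partner would therefore be only moderately reactive. It also reasoned that counting the barrier from the bound partners would remove the apparent ease of ion reactions in the gas phase. The forecaster concluded that good activation would be offset by a stabilised nucleophile and by stabilised bound partners. For the transition state, the forecaster pictured a carbon-oxygen bond that was well formed but long. The carbon-chlorine bond should be stretched only moderately, since the acceptor ring could hold charge before chloride had to depart.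

For the energies, barriers count from the complex of both partners, in gas-phase free energy (low modes treated after Grimme, at 298 K and 1 atm). A neural network potential named OrbMol v2 produced the energies and geometries. The computation shows a 23.7 kcal/mol barrier, and the blind forecast of 14.0 kcal/mol for the barrier ended up 9.7 kcal/mol too low. The step as drawn comes with a -14.0 kcal/mol reaction energy, between the path's two minima, the products staying together as one complex. A single arrangement and conformer of the partners was followed, and a lower one is not ruled out.

The geometry comes next, and for its description GFN2-xTB supplied the Wiberg bond orders and the charges. Turning to the oxygen side, the saddle point shows a C2-O1 separation of 1.84 Å at the transition state, and the forecast of 1.90 Å for C2-O1 proved 0.06 Å too long. The same picture has C2-O1 with a bond order of 0.44. The optimised product has C2-O1 of length 1.35 Å at the product end. Within the phenoxide partner, the saddle point carries C9-O1 with a bond order of 1.20 in the transition state.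

The chlorine side remains. At the saddle point the calculation yields C2-Cl6 with a bond order of 0.88. The reactant shows C2-Cl6 of length 1.76 Å at the path's reactant end. The computed saddle point has C2-Cl6 of length 1.81 Å in the transition state, and the guess of 2.05 Å for C2-Cl6 lay 0.24 Å too long. The potential aims to copy ωB97M-V in def2-TZVPD. The energy of the saddle point was lowered by three tenths of a kcal/mol, to agree with DFT on steps of this kind.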